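Across `[H]/N=C(N)\[CH:5]=[C:4](\[NH2:3])[CH2:1]C>>[H]/N=C(/N)[CH:5]([C-:4]=[NH2+:3])[CH2:1]C`, one bond has to be made, C1-C5, and one has to be broken, C1-C4. Its class: steps of two public data sets, computed anew, in which bonds between the same elements form, break and change their order in the same pattern. The reactant is an open chain without a ring, and at its centre stands the double bond between C4 and C5. C4 bears the amino nitrogen N3, with its two hydrogens, and the methylene carbon C1, which carries a methyl group; C1 and that methyl make up an ethyl group on C4, and C4 has no hydrogen of its own. C5 bears one hydrogen and the central carbon of an amidine group, which has an imino nitrogen with its hydrogen and an amino nitrogen. That amidine group stays as drawn on both sides of the arrow, and none of its atoms is labelled. The ethyl group is what shifts: it leaves C4 and arrives on the neighbouring C5, attached through C1 on both sides. No hydrogen changes its atom in the drawn reaction. Two further bonds change order. C4-C5 drops to a single bond, and C4-N3 rises to a double bond. At the saddle point C1, C4 and C5 form a three-membered ring, and C4-N3 lies outside that ring. In the product C5 bears four single bonds, to its hydrogen, the amidine carbon, C1 and C4. C4 now has two neighbours, C5 and N3, and carries a formal negative charge; N3, doubly bonded to it, carries a formal positive charge. Counted from the minimum at the reactant end of the path: electronic energies, gas phase, geometries from B3LYP-D3(BJ)/def2-SVP throughout. At M06-2X/def2-TZVP this step's barrier is 79.1 kcal/mol, at ωB97M-V/def2-TZVP 78.4 kcal/mol: a move by -0.7 kcal/mol. For that change the class's median is -0.3 kcal/mol over 116 steps computed alike; eight of ten lie between -1.1 kcal/mol and +0.6 kcal/mol; this step lies inside that span. Between M06-2X/def2-TZVP and ωB97M-V/def2-TZVP the class's median move is small, -0.3 kcal/mol: on a next step of this class computed alike it is the allowance that counts: 0.9 kcal/mol around the barrier at M06-2X/def2-TZVP with the median added, as in eight of ten or more of these steps. For this step the sum is 78.8 kcal/mol and the barrier at ωB97M-V/def2-TZVP 78.4 kcal/mol: 0.4 kcal/mol apart, within the allowance; without the median added the miss is 0.7 kcal/mol; this step is itself among the 116 steps counted.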